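Take the nitro member as drawn: `O=[N+]([O-])/[CH:4]=[CH:8]/[CH:7]=[CH2:1].CC[C:6](C=O)=[CH2:9]>>CC[C@@:6]1(C=O)[CH2:1][CH:7]=[CH:8][C@H:4]([N+](=O)[O-])[CH2:9]1`. In the diene `[CH2:1]=[CH:7]/[CH:8]=[CH:4]/[N+](=O)[O-]` the nitro group sits on C4, one end of the four-carbon chain. Next to C4 stands C8, then C7, which joins C1, a methylene end that carries no group. In the dienophile `[CH2:9]=[C:6](C=O)CC`, C6 bears a formyl group and an ethyl group, and C9 is a methylene end.

What do all four members share? The same dienophile meets a diene with the same carbon chain. C1-C6 and C4-C9 form, two new bonds, and a ring closes. C7-C8 rises to a double bond, while C1-C7, C8-C4 and C6-C9 each drop to a single bond. The product `CC[C@@:6]1(C=O)[CH2:1][CH:7]=[CH:8][C@H:4]([N+](=O)[O-])[CH2:9]1` has a six-membered ring, with the formyl and ethyl groups on C6 and the nitro group on C4.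

What differs? As drawn, the group on C4 and nothing else. The dienes `[CH2:1]=[CH:7]/[CH:8]=[CH:4]/Br`, `[CH2:1]=[CH:7]/[CH:8]=[CH:4]/Cl` and `[CH2:1]=[CH:7]/[CH:8]=[CH:4]/F` carry bromine, chlorine and fluorine there, three members with a halogen atom bonded to C4. The nitro member has a nitrogen bonded to C4, and that nitrogen bears a formal positive charge beside a negatively charged oxygen. In every member the varying group stands directly on a reacting atom of the diene, while C1, C6 and C9 carry the same groups throughout.

How high is the climb in each member? What follows is electronic energy at ωB97M-V/def2-TZVP on geometries from B3LYP-D3(BJ)/def2-SVP in the gas phase, with each barrier counted from the separated molecules, wherever nothing else is named. In the calculation, in rising order of the barrier in electronic energy above the separated molecules at ωB97M-V/def2-TZVP//B3LYP-D3(BJ)/def2-SVP in the gas phase: the nitro member, 19.1 kcal/mol, and the fluoro member, 19.4 kcal/mol, and the bromo member, 19.8 kcal/mol, and the chloro member, 19.9 kcal/mol, about the same. The spread comes to a range of 0.8 kcal/mol between the lowest and the highest value of the barrier in electronic energy above the separated molecules at ωB97M-V/def2-TZVP//B3LYP-D3(BJ)/def2-SVP in the gas phase in the series.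

Does the reaction energy change from member to member as well? The closing ring comes with a reaction energy for the nitro member of -43.6 kcal/mol in electronic energy between the separate, relaxed molecules of the two sides at ωB97M-V/def2-TZVP//B3LYP-D3(BJ)/def2-SVP in the gas phase. Beside it stands a reaction energy for the fluoro member of -43.8 kcal/mol in electronic energy between the separate, relaxed molecules of the two sides at ωB97M-V/def2-TZVP//B3LYP-D3(BJ)/def2-SVP in the gas phase. Next comes a reaction energy for the chloro member of -43.9 kcal/mol in electronic energy between the separate, relaxed molecules of the two sides at ωB97M-V/def2-TZVP//B3LYP-D3(BJ)/def2-SVP in the gas phase. Then there is a reaction energy for the bromo member of -44.8 kcal/mol in electronic energy between the separate, relaxed molecules of the two sides at ωB97M-V/def2-TZVP//B3LYP-D3(BJ)/def2-SVP in the gas phase.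

Where on the path does the transition state stand? By bond order is meant the Wiberg bond order in the IAO basis, by charge the IAO charge, at B3LYP-D3(BJ)/def2-SVP. The transition state is early in all four members. On average the two forming bonds stand at 34% of their change in bond order at the transition state of the nitro member, and on average the two forming bonds stand at 33% of their change in bond order at the transition state of the fluoro member.

How long is the forming bond at the unsubstituted end of the diene? In the optimised structures, in rising order of the length of C1-C6 at the transition state: the bromo member, 2.48 Å, and the chloro member, 2.48 Å, and the nitro member, 2.48 Å, about the same; the fluoro member, 2.53 Å.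

Which of the two new bonds has come further? C4-C9 is further along than C1-C6 at the transition state of the nitro member, and C4-C9 is further along than C1-C6 at the transition state of the bromo member. For the two remaining members, at the transition state of the chloro member, C4-C9 is further along than C1-C6, and at the transition state of the fluoro member, C4-C9 is further along than C1-C6.

How evenly do the two bonds change? The calculation assigns a synchronicity of 0.74 at the transition state of the nitro member and a synchronicity of 0.71 at the transition state of the bromo member. The other two members have a synchronicity of 0.72 at the transition state of the chloro member and a synchronicity of 0.68 at the transition state of the fluoro member.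

What charge does the atom that carries the varying group hold? For that atom, in rising order of the charge on C4 at the transition state: the bromo member, -0.16 e; the chloro member, -0.11 e; the nitro member, -0.07 e; the fluoro member, 0.19 e.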